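Look at the groups around the reacting atoms in this step: `Clc1cccc([C@@H:7]([CH3:2])[O:8][CH:5]=[O:9])c1>>Clc1cccc([CH:7]=[CH2:2])c1.[O:8]=[CH:5][OH:9]`. The step drawn here, read from left to right, is an ester pyrolysis (syn elimination of an acid from a carboxylic or carbonic ester). What do you have on the left? The formate ester `[CH3:2][C@@H:7]([O:8][CH:5]=[O:9])c1cccc(Cl)c1`. Its C7 is a benzylic carbon and a stereocentre: the chlorinated aryl ring sits on it, with the chlorine meta to C7. Next to C7 stands C2, a methyl carbon, and H2 is one of its three hydrogens. O8 joins C7 to the formyl carbon C5, and O9 is the carbonyl oxygen on C5. What do you have on the right? Two molecules: the alkene `[CH2:2]=[CH:7]c1cccc(Cl)c1`, in which C2 and C7 form the vinyl group, and formic acid `[O:8]=[CH:5][OH:9]`. In the alkene, C7 is no stereocentre. Which bond is new on the product side? The H2-O9 bond forms, and O9 is the hydroxyl oxygen of the acid. Which bonds are gone? The H2-C2 bond breaks, and the C7-O8 bond breaks. What about the bonds between the heavy atoms that stay joined? C2-C7 rises to a double bond, O8-C5 rises to a double bond, and C5-O9 drops to a single bond. What shape do the reacting atoms take at the transition state? H2, C2, C7, O8, C5 and O9 form a ring of six atoms.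

In this class one molecule becomes two; the geometries, the harmonic frequencies and the energies all come from one level, B3LYP-D3(BJ)/def2-SVP in the gas phase; both reaction energies are differences between the separate, relaxed molecules of the two sides, product side less reactant side. In electronic energy the reaction energy is 19.2 kcal/mol, with zero-point energy 16.7 kcal/mol: this step's correction comes to -2.5 kcal/mol. Splitting one molecule into two turns some vibrations into free motion; each vibration holds zero-point energy even at absolute zero, and the product side carries less of that energy. Class aside, over 8,144 computed steps in which one molecule becomes two, none larger than 24 non-hydrogen atoms, -3.8 kcal/mol is the median correction, and from -5.0 kcal/mol to -2.4 kcal/mol lie four in five; for any such step of a class not counted here: take 3.8 kcal/mol off its electronic reaction energy; margin 1.4 kcal/mol. Counting this class alone, 226 steps give a median correction of -3.0 kcal/mol, four in five between -3.5 kcal/mol and -2.4 kcal/mol; the step told here stands inside that range. On a further step of the class the estimate of the reaction energy with zero-point energy is its electronic reaction energy less 3.0 kcal/mol, give or take 0.6 kcal/mol, that range's farthest reach from its median; neither margin says how accurate a reaction energy is at this level: each measures the spread of the correction. Here the rule by the count of molecules yields 15.4 kcal/mol and the calculation 16.7 kcal/mol: a gap of 1.3 kcal/mol, inside that rule's margin of 1.4 kcal/mol. By the class's median, 19.2 kcal/mol less 3.0 kcal/mol, the estimate for this step is 16.2 kcal/mol: a gap of 0.5 kcal/mol to the computed 16.7 kcal/mol, inside the class's margin of 0.6 kcal/mol; here the class's rule comes nearer.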